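Reading the labels in `C[C:7]#[N+:6][N-:5][C:10](C(F)F)=[C:4](C)[CH3:8]>>C/[CH:7]=[N:6]/[N:5]=[C:10](/C(F)F)[C:4](C)=[CH2:8]`, I see one bond to make and one to break: H8-C7 forms and H8-C8 breaks. The step drawn here, read from left to right, is a [1,6] shift of hydrogen from a methyl group, cis to the dipole on the far carbon of the vinyl group, to the nitrile carbon of an N-vinyl nitrile imine, giving an azine. This shift is one of two rival steps of this nitrile imine, and this calculation does not show it to beat the other, ring closure to a 4H-pyrazole.

Now the drawing. C8 is a methyl carbon on C4, and C4 also carries a second methyl group. C4 is double-bonded to C10, which holds the difluoromethyl group and N5. N5 is joined to N6, and N6 is triple-bonded to C7, which carries the remaining methyl group. The hydrogen is one part of the job. The chain between the two carbons has to reorganise as well: C8-C4 rises to a double bond, C4-C10 drops to a single bond, C10-N5 rises to a double bond and N6-C7 drops to a double bond.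

That leaves me with some practical questions. Where is H8 when it sits between C8 and C7? Has one of its two bonds moved ahead of the other? What has happened along the chain by then? Does H8 change its charge in transit? And what does the whole move cost?

The path opens with an H8-C8 distance of 1.11 Å at the reactant end of the path and closes with an H8-C7 distance of 1.10 Å at the product end of the path. With H8 caught between the two carbons, H8-C8 at the transition state, 1.33 Å, is shorter than H8-C7, 1.40 Å. To judge how far each bond has come, note that charges are IAO charges and bond orders are Wiberg bond orders in the IAO basis, at B3LYP-D3(BJ)/def2-SVP. In the calculation, H8-C8 has made 46% of its change in bond order at the transition state, and H8-C7 has made 44% of its change in bond order. Put side by side, at the transition state, H8-C8 and H8-C7 are about equally far along. Along the chain, the same structure carries a bond order of 1.28 for C8-C4 at the transition state, a bond order of 1.44 for C4-C10 and a bond order of 1.30 for C10-N5. Overall, the saddle point is central, and along the path the bonds change in one stage.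

As for the hydrogen itself, the calculation has 0.13 e on H8 at the reactant end of the path and 0.13 e on H8 at the transition state.

Now the cost. The level is PBE0-D3(BJ)/def2-TZVP//B3LYP-D3(BJ)/def2-SVP in the gas phase, the energies are given in electronic energy with zero-point energy and a barrier is counted from the minimum at the reactant end of the path, unless something else is named. Reaching the saddle point takes a barrier of 15.2 kcal/mol above the minimum at the reactant end of the path, in electronic energy with zero-point energy at PBE0-D3(BJ)/def2-TZVP//B3LYP-D3(BJ)/def2-SVP in the gas phase. The step ends in the azine `C=C(C)/C(=N\N=C\C)C(F)F`, with a reaction energy that comes to -22.0 kcal/mol between the minima at the two ends of the path, in electronic energy with zero-point energy at PBE0-D3(BJ)/def2-TZVP//B3LYP-D3(BJ)/def2-SVP in the gas phase.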